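How high is the barrier in this step? I start with the drawing and read it atom by atom.

`c1ccc(-n2nncc2SC[C:6](c2ccco2)=[O:3])cc1.[FeH2:4]<-1<-2(<-[C-]#[O+])<-[P:8](C)(C)CC[NH:5]2CC[P:1]1(C)C>>[FeH+:4]<-1<-2(<-[NH:5](CC[P:8]2(C)C)CC[P:1]1(C)C)<-[C-]#[O+].c1ccc(-n2nncc2SC[C@@H:6](c2ccco2)[O-:3])cc1`

The step is the shift of a hydride from a pincer complex of iron to a carbonyl group, as far as the ion pair. An arrow in the drawing is a bond whose two electrons come from the ligand. Behind both geometries and energies stands OrbMol v2, which is a neural network potential. The two drawn molecules form one complex at the start.

I read the metal first. The ligands on Fe4 at the start include carbon monoxide and an amine pincer with two dimethylphosphino arms. Fe4 also holds H4a and H4b. An ethane bridge joins N5 to P1, and another joins N5 to P8. Then I read the organic partner. C6 carries O3, a furan ring and a methylene group. That methylene leads through sulfur to a triazole ring, and the triazole carries a phenyl group. Now I mark the change. As drawn, C6-H4b forms while Fe4-H4b breaks. The step ends at an ion pair, in which O3 is held by H5 on N5.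

The forecaster had the structures, the type of step, the method and a remark on the start, but no number. The forecaster saw H4b sitting opposite the other hydride, H4a, and judged the Fe4-H4b bond weak and strongly hydridic, with the electron-rich phosphine arms pushing further and the carbon monoxide only partly offsetting them. It took the ketone for a good acceptor, as the sulfide-bearing methylene beside C6 withdrew mildly through the triazole, although the furan donated a little and conjugation with it had to be partly given up as C6 pyramidalized. It reasoned that H5 would bond to O3 and steer the carbonyl toward H4b in an outer-sphere approach, and that this hydrogen bond would grow as charge built on O3, stabilizing the saddle point and the product, which pointed to a low barrier. Separating charge with nothing around the pair cost energy, it thought, but the ion pair stayed tight, with the alkoxide held by H5 and the cationic iron left with a vacant site, perhaps even drawing the alkoxide toward it, which made the step modestly uphill. A slightly uphill step placed the saddle point a little past midway, it concluded, with Fe4-H4b clearly stretched and C6-H4b still long, well above its final value, as it took to be typical for hydride transfers from metals.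

Now I turn to the calculation. All three points were computed with paired spins, as a singlet. OrbMol v2 approximates ωB97M-V/def2-TZVPD; a small network trained at this level on similar steps corrected the electronic energies. I keep one caveat in mind. Electronic energies include no zero-point energy, and a hydrogen moves in this step. Numbers mean gas-phase electronic energy, counted from the starting form. Here is my answer: the step passes over a saddle point 6.3 kcal/mol above the start. Only one starting arrangement and conformer of the partners was followed. For the barrier the guess stood at 10.0 kcal/mol, 3.7 kcal/mol too high. I check the other end of the step. Counted from the start, the final form is 1.8 kcal/mol higher. On end minus start the forecaster offered 5.0 kcal/mol, which is 3.2 kcal/mol too high. At the end H4b still bridges to Fe4, though the drawing shows no bond.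

Next I go to the geometry, and I follow H4b first. C6-H4b is 1.62 Å at the saddle point; for C6-H4b in the transition state the forecast came to 1.55 Å, 0.07 Å too short. Fe4-H4b comes to 1.63 Å in the transition structure; for Fe4-H4b at the saddle point the forecast was 1.70 Å, 0.07 Å too long. I look at the carbonyl and the amine next. O3-C6 is 1.24 Å at the saddle point. At the transition state O3···H5 comes to 2.18 Å, and at the saddle point N5-H5 comes to 1.02 Å. Last I read the frame around iron. Fe4-H4a reads 1.55 Å at the saddle point. Fe4-N5 stands at 2.07 Å at the saddle point. Fe4-P1 comes to 2.18 Å at the saddle, and Fe4-P8 is 2.18 Å at the saddle. No bond lengths are given for the start and the end, as too few were checked.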